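In the reaction `CC[C@@:4]1(c2cc(F)cc(F)c2)[CH2:7][C:5](=O)[O:6]1>>CC[C:4](c1cc(F)cc(F)c1)=[CH2:7].O=[C:5]=[O:6]`, an ethyl group and a phenyl ring with fluorine at both meta positions sit on C4 of the lactone. The aryl group is joined to C4 through one of its ring carbons, and the ethyl group through its methylene carbon. C4 is a quaternary ring carbon and a stereocentre, drawn as a single enantiomer, and its two remaining bonds run to C7 and O6. C7 is a methylene group with two hydrogens and no other substituent. C5, the carbonyl carbon, is bonded to C7 and to the ring oxygen O6, and its carbonyl oxygen stands outside the ring. The lactone ring has four atoms. C4 and C5 stand across the ring from each other, with no bond between them. The ring comes apart across two opposite sides: C7-C5 breaks and C4-O6 breaks. On the other two sides, C7-C4 rises to a double bond and O6-C5 rises to a double bond. Carbon dioxide carries C5 and O6 away, with C5 now bearing two doubly bonded oxygens. The alkene left behind has lost the stereocentre at C4 and ends in C7 as a methylene terminus.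

We have computed 33 reactions of this reaction's class ourselves and counted them into a card (the numbers of one class's reactions, counted together); as drawn, each of them is a loss of carbon dioxide from a beta-lactone ([2+2] cycloreversion to an alkene); all of them start from a 4,4-disubstituted, 3-substituted, 4-substituted or 3,3,4-trisubstituted beta-lactone. The level is ωB97M-V/def2-TZVP//B3LYP-D3(BJ)/def2-SVP in the gas phase, the energies are electronic, and a barrier counts from the minimum at the reactant end of the path. With 41.7 kcal/mol as their median, eight of ten of the card's barriers fall between 34.9 kcal/mol and 47.1 kcal/mol. For a member left out, the estimate by the others' median lies 3.9 kcal/mol from its calculated barrier on the mean; it comes within two kcal/mol for 21% of the members. Estimated from the other members alone, this reaction's barrier is 41.7 kcal/mol. The calculation on this reaction itself puts the barrier at 39.3 kcal/mol. The range of eight in ten of the card's barriers has this one inside it. The estimate missed by 2.4 kcal/mol, too high; that is smaller than the card's mean error of 3.9 kcal/mol. At the saddle point, C7-C5 spans 1.68 Å to 1.75 Å over the card's middle eight tenths, is estimated at 1.73 Å and calculated at 1.73 Å; C4-O6 spans 2.19 Å to 2.30 Å over the card's middle eight tenths, is estimated at 2.22 Å and calculated at 2.23 Å.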